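`CCO[C@:6]1(C)[CH:4]=[CH:9][O:3]1>>CCO/[C:6](C)=[CH:4]/[CH:9]=[O:3]`

`CC(C)(C)[C@:6]1(C)[CH:4]=[CH:9][O:3]1>>CC(C)(C)/[C:6](C)=[CH:4]/[CH:9]=[O:3]`

The two reactions shown share their class: either one, taken from left to right as drawn, is a four-electron ring opening of a 2H-oxete.

The single change between the two: the ethoxy member has an ethoxy group on C6, the tert-butyl member a tert-butyl group on that same atom. On the left-hand side of each stands a four-membered ring with one double bond in it. The ring atoms run O3, C6, C4, C9, and the double bond lies between C4 and C9. On the right-hand side of each stands an open chain ending in an aldehyde. The bond changes are the same for both members. O3-C6 breaks. C4-C6 rises to a double bond, O3-C9 rises to a double bond, and C9-C4 drops to a single bond. The varied group sits directly on C6 on both sides, an atom whose bonds change: on the left C6 is one end of O3-C6, on the right one end of the C4-C6 double bond.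

Only the kind of energy changes; level and medium stay B3LYP-D3(BJ)/def2-SVP and the gas phase; reaction energies are ranked with their signs, the more negative being the lower, and not ranked at 1.0 kcal/mol or less apart; one definition serves both members: right-hand side less left-hand side, taken between the reactant and the product, each at its lowest located minimum; reactants and products keep the structures optimised at B3LYP-D3(BJ)/def2-SVP, where their harmonic frequencies are computed as well; in the free energies the temperature is 298.15 K and each molecule is an ideal gas at 1 atm.

The reaction energies in electronic energy are -31.3 kcal/mol (the ethoxy member) and -25.8 kcal/mol (the tert-butyl member); the ethoxy member's reaction energy is the lower of the two, by 5.5 kcal/mol.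

In free energy the ethoxy member shows a reaction energy of -32.2 kcal/mol, the tert-butyl member one of -27.2 kcal/mol; the ethoxy member's reaction energy is the lower of the two, by 5.0 kcal/mol.

Run the tert-butyl member's reaction forwards and the ethoxy member's backwards, on paper: the energy of that exchange is the tert-butyl member's reaction energy less the ethoxy member's.

The ethoxy member's reaction energy shifts by -0.9 kcal/mol between electronic energy and free energy; the tert-butyl member's shifts by -1.4 kcal/mol; the difference reads +5.5 kcal/mol in electronic energy and +5.0 kcal/mol in free energy and so changes by 0.5 kcal/mol.

In this class, where 368 pairs of 264 reactions are counted, 0.4 kcal/mol is the median size of a difference's change, 1.4 kcal/mol that of a reaction energy's shift; in eight pairs out of ten the change is 0.7 kcal/mol or less; a lower member can be named in electronic energy in 303 pairs: in free energy the same member is lower in 290, the other in none, and the call is too close in 13; this pair is part of that count.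

Looking ahead to the next pair of this class, estimate the difference in free energy by the one in electronic energy; eight times out of ten the two lie within 0.7 kcal/mol; in 290 of the 303 ranked pairs the lower member stays the same; one reaction energy alone shifts by 1.4 kcal/mol in the median, at least double the 0.4 kcal/mol of a difference; whether the harmonic treatment is right in itself, these counts do not say.

This pair: a change of 0.5 kcal/mol in the difference, within the 0.7 kcal/mol that covers eight pairs in ten; the ranking is the same both times: the ethoxy member lies lower in electronic energy and in free energy.

How often such an estimate holds was counted on some computed cases of the class; for further cases it may hold less often.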